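Start with the bridgeheads in `C[C@@H]1[C@@H](CO)[C@@H:6]2[CH:2]=[N:7][C@H:3]1[N:9]=[N:1]2>>C[C@@H]1[C@@H](CO)[CH:6]=[CH:2][N:7]=[CH:3]1.[N:1]#[N:9]`. C6 carries the azo nitrogen N1 and the imine carbon C2, and the saturated carbon next to it bears the hydroxymethyl group. C3 carries the azo nitrogen N9 and the imine nitrogen N7, and the saturated carbon next to it bears the methyl group. So C3 stands between two nitrogens, while C6 has one nitrogen on it.

The step drawn here, read from left to right, is a retro-Diels-Alder loss of dinitrogen from the bridged adduct of an azine and an alkene or allene.

Two bonds break, C6-N1 and N9-C3. C6-C2 and C3-N7 each rise to a double bond, N7-C2 drops to a single bond, and N1-N9 ends as the triple bond of dinitrogen. What is left is a six-membered ring that still carries both groups.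

The forecaster reasoned that the nitrogen lone pairs and the azo group would weaken the ring bonds and strengthen the conjugation in the products. It expected a barrier lower than for an all-carbon analogue. From the structures one would expect the two breaking bonds to differ. The forecaster thought that N7 would take up the electron deficiency at C3 through its lone pair, while C6 would get less such help. It expected N9-C3 to run ahead of C6-N1. The forecaster reasoned that the step would run strongly downhill and that the transition state would come early. It thought that dinitrogen would become very stable as soon as the bonds loosened. It expected one stage with no intermediate.

What follows is electronic energy at B3LYP-D3(BJ)/def2-SVP in the gas phase, with each barrier counted from the minimum at the reactant end of the path, wherever nothing else is named. Bond orders are Wiberg bond orders in the IAO basis.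

The bonds to watch on the climb are C6-N1 and N9-C3. In the calculation, 25% of the way along the stretch of the path in which the bonds change, the electronic energy at B3LYP-D3(BJ)/def2-SVP in the gas phase lies 9.2 kcal/mol above the minimum at the reactant end of the path; C6-N1 measures 1.86 Å (bond order 0.59), N9-C3 measures 1.74 Å (0.65).

Where does the transition state lie? 29% of the stretch of the path in which the bonds change lies before the transition state. The blind forecast that the transition state would be early does not hold: the two breaking bonds have made 41% of their change in bond order at the transition state, on average: by that measure (under 40% early, over 60% late) it is central; where it lies on the way, in per cent of the stretch, is another measure.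

How high is the climb? The calculation gives a 13.0 kcal/mol barrier in electronic energy above the minimum at the reactant end of the path at ωB97M-V/def2-TZVP//B3LYP-D3(BJ)/def2-SVP in the gas phase. The path itself has a 9.5 kcal/mol barrier in electronic energy above the minimum at the reactant end of the path at B3LYP-D3(BJ)/def2-SVP in the gas phase. The blind forecast of 24.0 kcal/mol for the barrier in electronic energy above the minimum at the reactant end of the path at B3LYP-D3(BJ)/def2-SVP in the gas phase came out 14.5 kcal/mol too high.

Which gives way sooner, C6-N1 or N9-C3? C6-N1 reaches half of its change at 32% of the stretch of the path in which the bonds change, and N9-C3 reaches half of its change at 37% of that stretch. The blind forecast that N9-C3 would change before C6-N1 along the path stays open: the calculation does not settle it.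

As for the shape of the whole path, the forecast that the path would run in one stage holds: the path has a single stage.

Beyond the saddle point, C6-N1 and N9-C3 are again the bonds to read. On the far side, 74% of the way along the stretch of the path in which the bonds change, the electronic energy at B3LYP-D3(BJ)/def2-SVP in the gas phase lies 8.7 kcal/mol below the minimum at the reactant end of the path; C6-N1 measures 2.36 Å (bond order 0.11), N9-C3 measures 2.25 Å (0.12).

The path goes on beyond the point at 74% of that stretch: the energy there is still 22.8 kcal/mol above the minimum at the product end of the path. The step has a reaction energy that comes to -31.5 kcal/mol in electronic energy between the minima at the two ends of the path at B3LYP-D3(BJ)/def2-SVP in the gas phase.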